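In `C=CC[N:7]=[N+:3]=[N-:1].FC(F)(F)[C:6]#[CH:8]>>C=CC[n:7]1[n:3][n:1][c:6](C(F)(F)F)[cH:8]1`, which bonds have to be made and which broken?

The step drawn here, read from left to right, is a 1,3-dipolar cycloaddition of an azide to an alkyne.

Two bonds have to be made, N7-C8 and N1-C6, and no bond is drawn as breaking. Let us take the two molecules in turn. The azide `C=CC[N:7]=[N+:3]=[N-:1]` is a chain of three nitrogen atoms: N7 carries the allyl group through its methylene carbon, N3 in the middle carries a formal positive charge, and N1 at the free end carries a formal negative charge. The alkyne `[CH:8]#[C:6]C(F)(F)F` has its triple bond between C6 and C8, where C6 bears the trifluoromethyl group and C8 bears a hydrogen atom. The drawing pairs the allyl-bearing nitrogen with the hydrogen-bearing carbon, and the negatively charged end nitrogen with the carbon that holds the trifluoromethyl group. The product `C=CC[n:7]1[cH:8][c:6](C(F)(F)F)[n:1][n:3]1` is a five-membered triazole ring of N7, N3, N1, C6 and C8, in which C8-C6, a triple bond in the alkyne, is a ring bond.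

Every barrier here is an electronic energy at B3LYP-D3(BJ)/def2-SVP; the zero of every barrier is the separated molecules; nothing was optimised in a solvent model: the gas-phase geometries are kept, and the energy in such a model is computed on them as they are.

This step's barrier stands at 10.5 kcal/mol in the gas phase and at 10.9 kcal/mol in a conductor-like polarizable continuum model of acetonitrile, a shift of +0.4 kcal/mol with the change of medium.

Across the 486 steps counted in this class, a median shift of +2.0 kcal/mol is found, and a span of +1.0 kcal/mol to +3.1 kcal/mol for eight of ten; this step, itself counted, lies below that span.

Should a further step of the class come up, to get the barrier in the conductor-like model of acetonitrile, add 2.0 kcal/mol to the one in the gas phase, plus or minus 1.1 kcal/mol, the span's greatest distance from the median; the margin is as wide as the shift scatters in the class and says nothing of a model's accuracy; at 1.1 kcal/mol the margin is over half of the median's 2.0 kcal/mol: the rule says which way the barrier shifts rather than how far.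

This step's barrier by the rule is 10.5 kcal/mol plus 2.0 kcal/mol, which is 12.5 kcal/mol, while the conductor-like model of acetonitrile gives 10.9 kcal/mol, and that leaves 1.6 kcal/mol, outside the margin; the barrier in the gas phase, left as it is, lies 0.4 kcal/mol from the value computed in the conductor-like model of acetonitrile: nearer than the rule's estimate.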